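`COC(=O)[C:7](C)=[N+:6]=[N-:1].C[C:3]#[C:8]CO`

Five atoms, C7, N6, N1, C8 and C3, make up the ring in which the bonds change at the saddle point of the step `COC(=O)[C:7](C)=[N+:6]=[N-:1].C[C:3]#[C:8]CO>>COC(=O)[C@:7]1(C)[N:6]=[N:1][C:8](CO)=[C:3]1C`. The step drawn here, read from left to right, is a 1,3-dipolar cycloaddition of a diazo compound to an alkyne. Three of these atoms, C7, N6 and N1, come from the diazo compound, and the other two, C8 and C3, come from the alkyne. On the diazo side, C7 carries a methyl group and the ester group, and N1 is the terminal nitrogen. On the alkyne side, C3 carries a methyl group and C8 carries the hydroxymethyl group. Two bonds form, C7-C3 and N1-C8. C7-N6 drops to a single bond, and C3-C8, drawn as a triple bond in the reactant, is drawn as a double bond in the product. N6 stays bonded to both C7 and N1 in the drawn product.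

The saddle point and the minima on both sides were optimised at B3LYP-D3(BJ)/def2-SVP, and every other level in this discussion is a single point on those structures. How high is the barrier at the level of the geometry, and what energy separates the two sides? How far do these numbers differ at the other levels? The level is B3LYP-D3(BJ)/def2-SVP in the gas phase, the energies are given in electronic energy and a barrier is counted from the separated molecules, unless something else is named. For this step the calculation gives a barrier of 13.2 kcal/mol at B3LYP-D3(BJ)/def2-SVP in the gas phase, in electronic energy, above the separated molecules. Between the two sides lies a reaction energy of -47.7 kcal/mol at B3LYP-D3(BJ)/def2-SVP in the gas phase, in electronic energy, between the separate, relaxed molecules of the two sides.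

What happens when only the basis set is exchanged on these structures? The step then has a barrier of 12.0 kcal/mol at B3LYP-D3(BJ)/6-31G(d)//B3LYP-D3(BJ)/def2-SVP in the gas phase, in electronic energy, above the separated molecules. From B3LYP-D3(BJ)/def2-SVP to B3LYP-D3(BJ)/6-31G(d)//B3LYP-D3(BJ)/def2-SVP the barrier, counted from the separated molecules, falls by 1.2 kcal/mol; both barriers are in electronic energy in the gas phase. The two sides are separated by a reaction energy of -50.4 kcal/mol at B3LYP-D3(BJ)/6-31G(d)//B3LYP-D3(BJ)/def2-SVP in the gas phase, in electronic energy, between the separate, relaxed molecules of the two sides.

And when the basis set of the geometry's level is kept and another functional takes the place of its own? The saddle point now stands at a barrier of 16.9 kcal/mol at ωB97X-D/def2-SVP//B3LYP-D3(BJ)/def2-SVP in the gas phase, in electronic energy, above the separated molecules. From B3LYP-D3(BJ)/def2-SVP to ωB97X-D/def2-SVP//B3LYP-D3(BJ)/def2-SVP the barrier, counted from the separated molecules, rises by 3.7 kcal/mol; both barriers are in electronic energy in the gas phase. For the two sides, the calculation yields a reaction energy of -53.9 kcal/mol at ωB97X-D/def2-SVP//B3LYP-D3(BJ)/def2-SVP in the gas phase, in electronic energy, between the separate, relaxed molecules of the two sides.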